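`c1ccc(-[c:11]2[n:5][n:6][cH:4][n:2][n:9]2)nc1.C[C:10]#[CH:3]`

Which bonds have to be made and which broken at C11, C4, C10 and C3 in `c1ccc(-[c:11]2[n:5][n:6][cH:4][n:2][n:9]2)nc1.C[C:10]#[CH:3]>>C[C:10]1=[CH:3][C@H:4]2[N:6]=[N:5][C@:11]1(c1ccccn1)[N:9]=[N:2]2`?

The step drawn here, read from left to right, is a Diels-Alder reaction of an azine with an alkyne.

C11-C10 forms and C4-C3 forms: two carbon-carbon bonds are new on the product side. No bond is gone outright; the other bonds that change keep their two atoms and change their order.

What are the two molecules on the left? The azine `c1ccc(-c2nncnn2)nc1` is a tetrazine, a six-membered ring of four nitrogens and two carbons, with a pyridine ring on one of its carbons. The other molecule, `C#CC`, is propyne, an alkyne of three carbons.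

Where do the labelled atoms stand? The tetrazine ring runs C11, N5, N6, C4, N2, N9 and closes back on C11, with the nitrogen pairs N5-N6 and N9-N2 between the two carbons. In propyne, C10 and C3 are the two carbons of the triple bond.

What sits at the reacting atoms? C11 carries the pyridine ring, joined through the pyridine carbon next to the ring nitrogen, and C4 carries a hydrogen. C10 carries the methyl group and C3 a hydrogen. The new bonds pair the methyl-bearing C10 with the pyridine-bearing C11, and C3 with C4.

What stands on the right? The product `C[C:10]1=[CH:3][C@H:4]2[N:6]=[N:5][C@:11]1(c1ccccn1)[N:9]=[N:2]2` is one bicyclic molecule with C4 and C11 as bridgeheads, linked by three bridges of two atoms each: N5-N6, N9-N2 and C10-C3. N5-N6 rises to a double bond, and N9-N2 rises to a double bond. C11-N5, C11-N9, N2-C4 and N6-C4 each drop to a single bond. C10-C3, a triple bond on the left, is a double bond on the right.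

Reaction energies are differences between the separate, relaxed molecules of the two sides; both levels are run on one set of geometries, from B3LYP-D3(BJ)/def2-SVP; the comparison is of electronic energies in the gas phase. The reaction energy of this step is -36.6 kcal/mol at M06-2X/def2-TZVP, -40.0 kcal/mol at ωB97M-V/def2-TZVP: the reaction energy shifts by -3.4 kcal/mol. Over 182 counted steps of this class, the median shift is -3.1 kcal/mol and eight of ten fall between -4.0 kcal/mol and -2.2 kcal/mol; among those counted, this step lies inside that span. As to a further step of the class, the estimate of the reaction energy at ωB97M-V/def2-TZVP is the value at M06-2X/def2-TZVP less 3.1 kcal/mol, give or take 0.9 kcal/mol, that span's farthest reach from its median; what the margin covers is the shift's spread among the counted steps, not the error of either level. Applied to this step, the rule turns -36.6 kcal/mol into -39.7 kcal/mol (less 3.1 kcal/mol), against -40.0 kcal/mol at ωB97M-V/def2-TZVP, 0.3 kcal/mol away, inside the margin; the rule aside, 3.4 kcal/mol separates the value at M06-2X/def2-TZVP from the value at ωB97M-V/def2-TZVP.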